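The bonds to be made in `[CH:8]#[N+:4][CH2-:1].C/[CH:9]=[CH:5]/C1CCCC1>>C[C@@H:9]1[CH2:1][N:4]=[CH:8][C@H:5]1C1CCCC1` are C8-C5 and C1-C9; no bond breaks outright. As drawn, from left to right, this step is a 1,3-dipolar cycloaddition of a nitrile ylide to an alkene. The nitrile ylide is a chain of three atoms: C8, N4 and C1. C8 is its terminal carbon, bears one hydrogen and is joined to N4 by a triple bond. N4 carries the formal positive charge and bears no hydrogen. C1 is a methylene end and carries the formal negative charge. The alkene has its double bond between C9 and C5, drawn trans. C9 bears a methyl group and one hydrogen; C5 bears a cyclopentyl group and one hydrogen. The product is an uncharged five-membered ring of C9, C1, N4, C8 and C5. In it, C5-C9 drops to a single bond, and a double bond joins N4 to C8. C9 and C5 are now stereocentres, each drawn with a defined configuration, and C1 is a ring methylene between N4 and C9. Counted from the separated molecules: electronic energies, gas phase, geometries from B3LYP-D3(BJ)/def2-SVP throughout. This step's barrier reads 7.2 kcal/mol at B3LYP-D3(BJ)/def2-SVP and 9.1 kcal/mol at B3LYP-D3(BJ)/def2-TZVP, a move by +1.9 kcal/mol. The median move among 250 steps of its class computed alike is +1.9 kcal/mol; eight of ten of those steps lie between +1.4 kcal/mol and +2.6 kcal/mol: this step lies inside that span. The class's median added to the barrier at B3LYP-D3(BJ)/def2-SVP estimates the barrier at B3LYP-D3(BJ)/def2-TZVP for a next step computed alike, 0.7 kcal/mol being the allowance: for eight of ten or more of the counted steps the allowance was enough. If nothing is added, this step's barrier at B3LYP-D3(BJ)/def2-SVP is 1.9 kcal/mol off the one at B3LYP-D3(BJ)/def2-TZVP; the median puts the sum at 9.1 kcal/mol, a distance of 0.0 kcal/mol: within the allowance. The 250 steps counted do not include this step.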